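Question: how high is the barrier of the carboxyl shift in `NC([C-]=[NH2+])C(=O)O`, and by how much does the number move when the energies are taken at other levels?

Answer. Start with the groups around the reacting atoms in `N[CH:4]([C-:6]=[NH2+:7])[C:2](=O)O`. C4 is a saturated carbon that carries one hydrogen, an amino group, the carboxylic acid carbon C2 and the carbon C6. C6 bears a formal negative charge and is drawn with a double bond to N7, which carries two hydrogens and a formal positive charge. In the product `N/[CH:4]=[C:6](\[C:2](=O)O)[NH2:7]` the acid group stands on C6, and both formal charges are gone. Two bonds to C2 are involved, so the acid group moves from one carbon to its neighbour: C2-C4 breaks and C2-C6 forms. Around them the drawn bonding is rearranged: C6-C4 rises to a double bond, and C6-N7 drops to a single bond, which leaves N7 as a plain amino group. At the saddle point the reacting atoms C2, C4 and C6 form a ring of three atoms.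

The saddle point and the minima on both sides of it were optimised at B3LYP-D3(BJ)/def2-SVP; every other level is a single point on those geometries. What is open is this. How high is the climb at the geometry's own level? What does each of the other levels make of it? Which way does each shift go?

A convention comes before any energy: what follows is electronic energy at B3LYP-D3(BJ)/def2-SVP in the gas phase wherever nothing else is named, with each barrier counted from the minimum at the reactant end of the path. For the migration of the acid group the calculation gives a 29.4 kcal/mol barrier in electronic energy above the minimum at the reactant end of the path at B3LYP-D3(BJ)/def2-SVP in the gas phase. With the dispersion term left off, the calculation gives a 29.2 kcal/mol barrier in electronic energy above the minimum at the reactant end of the path at B3LYP/def2-SVP//B3LYP-D3(BJ)/def2-SVP in the gas phase. The next level in the series yields a 30.8 kcal/mol barrier in electronic energy above the minimum at the reactant end of the path at M06-2X/def2-TZVP//B3LYP-D3(BJ)/def2-SVP in the gas phase. The remaining level yields a 32.6 kcal/mol barrier in electronic energy above the minimum at the reactant end of the path at ωB97M-V/def2-TZVP//B3LYP-D3(BJ)/def2-SVP in the gas phase.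

Now the shifts against the geometry's own level, in the same order. As for dispersion, at B3LYP-D3(BJ)/def2-SVP, in electronic energy, the D3(BJ) dispersion term moves the barrier, counted from the minimum at the reactant end of the path, by 0.2 kcal/mol, which counts as about the same. According to the calculation, going from B3LYP-D3(BJ)/def2-SVP to M06-2X/def2-TZVP//B3LYP-D3(BJ)/def2-SVP, in electronic energy in the gas phase, raises the barrier, counted from the minimum at the reactant end of the path, by 1.4 kcal/mol. Likewise, going from B3LYP-D3(BJ)/def2-SVP to ωB97M-V/def2-TZVP//B3LYP-D3(BJ)/def2-SVP, in electronic energy in the gas phase, raises the barrier, counted from the minimum at the reactant end of the path, by 3.2 kcal/mol.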